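In this case the forecaster had a limited view. It could see the drawn structures, the bonds that change, the level, the medium and what was being asked; every number of the calculation was hidden from it. The discussion therefore starts where it started, with the molecule. The reaction as drawn is `CC[C:1]1=[CH:3][CH:4]=[CH:2][C:9](C)(C)[S:6]1>>CC[C:1](/[CH:3]=[CH:4]\[CH:2]=[C:9](C)C)=[S:6]`. As drawn, from left to right, this step is a six-electron ring opening of a 2H-thiopyran, in which the bond from sulfur to the saturated ring carbon breaks, to an open-chain thiocarbonyl compound with a cis middle double bond.

The ring of the reactant holds six atoms: S6, C1, C3, C4, C2 and C9. S6 is bonded to C1 and to C9. C9 is saturated and bears two methyl groups, while C1 bears the ethyl group. The ring draws its two double bonds between C1 and C3 and between C4 and C2. One bond breaks, S6-C9. In the open chain the drawing places double bonds at S6-C1, C4-C3 and C9-C2, while C3-C1 and C2-C4 are drawn single. The ethyl group and the two methyl groups are drawn unchanged on both sides.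

From these structures the forecaster reasoned that the two methyl groups would make the carbon end of the breaking bond tertiary. It argued that this should ease the cleavage and stabilize the emerging trisubstituted alkene, which would lower the barrier relative to an unsubstituted ring. The forecaster thought the carbon-sulfur double bond a weak pi bond, and it expected the open thiocarbonyl compound to lie above the closed ring. That weakness was thought to work against the effect of the methyl groups. The forecaster reasoned that an endothermic opening should give a transition state resembling the open product more than the ring. The forecaster pictured S6-C9 as a long, soft single bond to sulfur, and it expected that bond to stretch until C9 reached planarity and conjugation with C2. The forecaster concluded that the transition state would be late, and it committed itself to one figure for the S6-C9 distance there and one for the barrier.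

The calculation speaks to these items in turn, beginning with the geometry of the saddle point. That saddle point has a single imaginary frequency of 269i cm-1. The path runs in one stage. The optimised structures carry S6-C9 at 1.86 Å at the reactant end of the path and S6-C9 at 2.64 Å at the transition state. The forecast of 2.35 Å for S6-C9 proved 0.29 Å too short.

The next question concerns the bonding at that same point. For the bonding along the path, by bond order is meant the Wiberg bond order in the IAO basis, by charge the IAO charge, at B3LYP-D3(BJ)/def2-SVP. The breaking bond shows a bond order of 0.28 for S6-C9 at the transition state, and S6-C9 stands at 73% of its change in bond order. The three bonds drawn double in the open chain stand at a bond order of 1.50 for S6-C1, a bond order of 1.46 for C9-C2 and a bond order of 1.45 for C4-C3. The two bonds drawn double in the ring stand at a bond order of 1.37 for C2-C4 and a bond order of 1.35 for C3-C1. On the position of the saddle point along the path, the blind forecast that the transition state would be late holds: the transition state is late.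

Charges at the two ends of the breaking bond come next. The sulfur atom carries a charge of 0.12 e on S6 at the reactant end of the path and a charge of -0.11 e on S6 at the transition state. The saturated ring carbon carries a charge of -0.01 e on C9 at the reactant end of the path and a charge of 0.13 e on C9 at the transition state.

What remains is the energy of the step. For the energies, the level is ωB97M-V/def2-TZVP//B3LYP-D3(BJ)/def2-SVP in the gas phase, the energies are given in electronic energy with zero-point energy and a barrier is counted from the minimum at the reactant end of the path, unless something else is named. Between the closed ring and the open chain the calculation places a reaction energy of 22.2 kcal/mol at ωB97M-V/def2-TZVP//B3LYP-D3(BJ)/def2-SVP in the gas phase, in electronic energy with zero-point energy, between the minima at the two ends of the path. For the climb to the saddle point it gives a 30.3 kcal/mol barrier at ωB97M-V/def2-TZVP//B3LYP-D3(BJ)/def2-SVP in the gas phase, in electronic energy with zero-point energy, above the minimum at the reactant end of the path. The blind forecast of 27.0 kcal/mol for the barrier in electronic energy with zero-point energy above the minimum at the reactant end of the path at ωB97M-V/def2-TZVP//B3LYP-D3(BJ)/def2-SVP in the gas phase proved 3.3 kcal/mol too low.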